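What can be read off before any number is asked for? One molecule is `[CH:7]#[N+:2][CH2-:8]`. Its end C7 carries a single hydrogen and is triply bonded to N2, which bears the formal positive charge. N2 is joined to C8, a methylene end with the formal negative charge. The other molecule, `CC(C)[C:5]1=[CH:4]CCC1`, is a five-membered ring with one double bond. That double bond joins C5 and C4. C5 bears the isopropyl group and a ring carbon, while C4 bears a hydrogen and a ring carbon.

Which atoms can meet? Each end of the first molecule can pair with either end of the double bond, and this gives a fork with two branches. Path 1 is drawn as `[CH:7]#[N+:2][CH2-:8].CC(C)[C:5]1=[CH:4]CCC1>>CC(C)[C@:5]12CCC[C@H:4]1[CH2:8][N:2]=[CH:7]2`. Here C7-C5 forms and C8-C4 forms. Path 2 is drawn as `[CH:7]#[N+:2][CH2-:8].CC(C)[C:5]1=[CH:4]CCC1>>CC(C)[C@@:5]12CCC[C@@H:4]1[CH:7]=[N:2][CH2:8]2`. Here C7-C4 forms and C8-C5 forms. On each path the bond between C5 and C4 drops to a single bond, and in both products C5 is bonded to four carbon atoms.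

What might the structures alone lead one to suppose? The forecaster reasoned that C8 was the nucleophilic end of the dipole, probably mistakenly, since in a simple nitrile ylide that end is usually the nitrile carbon, here C7. The forecaster thought that C7 was the slim end. On path 1, C8 would attack C4, and the forecaster mistakenly supposed that partial positive character would fall on C5, though attack by a nucleophile would leave partial negative character there. On the forecaster's premise, the isopropyl group and the ring carbon should stabilise the positive character on C5. The slim C7 would then close onto C5. On path 2 the methylide end C8 would have to approach C5. On the same mistaken premise, partial positive character, rather than negative, would then be left on C4. The forecaster argued that repulsion from the isopropyl group should be appreciable on that path. By this reasoning both effects should point the same way, so the forecaster expected that path 1 would have the lower barrier, and it guessed the size of the gap as well.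

Here the level is ωB97M-V/def2-TZVP//B3LYP-D3(BJ)/def2-SVP in the gas phase, energies are told in electronic energy and a barrier is measured from the separated molecules, save where something else is named. The blind forecast that path 1 would have the lower barrier holds: the barrier in electronic energy above the separated molecules at ωB97M-V/def2-TZVP//B3LYP-D3(BJ)/def2-SVP in the gas phase on path 1, 9.4 kcal/mol, is lower than that on path 2, 11.1 kcal/mol. On the size of the gap, the blind forecast of 3.0 kcal/mol for the gap by which path 1 would lie below the other, both barriers taken in electronic energy above the separated molecules at ωB97M-V/def2-TZVP//B3LYP-D3(BJ)/def2-SVP in the gas phase, came out 1.3 kcal/mol too large, which counts as a hit. Path 1 is favoured over path 2, of the paths computed, and the barrier in electronic energy above the separated molecules at ωB97M-V/def2-TZVP//B3LYP-D3(BJ)/def2-SVP in the gas phase of path 1 lies 1.7 kcal/mol below that of path 2.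

One gap leaves the structures of the two saddle points open. What has to be known next is where the new bonds stand at each of them. Bond orders are Wiberg bond orders in the IAO basis, at B3LYP-D3(BJ)/def2-SVP.

Do the two lengths on path 1 differ? C7-C5 at the transition state of path 1, 2.43 Å, and C8-C4, 2.43 Å, are about the same. A length is one measure, and the share of the way to the product bond order is a second. C7-C5 has covered 24% of the way to its product bond order at the transition state of path 1, and C8-C4 has covered 26% of the way to its product bond order. Does that amount to a lead for either bond? C8-C4 and C7-C5 are about equally far along at the transition state of path 1.

The same questions go to path 2, where the atoms are paired the other way. Do its two lengths differ? C7-C4 at the transition state of path 2, 2.39 Å, is shorter than C8-C5, 2.51 Å. By the second measure, C7-C4 has covered 25% of the way to its product bond order at the transition state of path 2, and C8-C5 has covered 24% of the way to its product bond order. Is either bond in front here? C7-C4 and C8-C5 are about equally far along at the transition state of path 2.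

Where on the whole path do these saddle points stand? The transition state is early in both paths.

Could the products tell the paths apart? The product of path 1 is `CC(C)[C@@:5]12[CH:7]=[N:2][CH2:8][C@@H:4]1CCC2`, with C7 bonded to C5 and doubly bonded to N2. The product of path 2 is `CC(C)[C@@:5]12CCC[C@@H:4]1[CH:7]=[N:2][CH2:8]2`, with C7 bonded to C4 and doubly bonded to N2. What does the energy between the two sides of each reaction say? The reaction energy in electronic energy between the separate, relaxed molecules of the two sides at ωB97M-V/def2-TZVP//B3LYP-D3(BJ)/def2-SVP in the gas phase on path 2, -75.8 kcal/mol, and that on path 1, -76.0 kcal/mol, are about the same.

A sceptic asks last what the method behind the geometries gives for the same two barriers. The barrier in electronic energy above the separated molecules at B3LYP-D3(BJ)/def2-SVP in the gas phase on path 2, 8.0 kcal/mol, is higher than that on path 1, 6.5 kcal/mol.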